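`F[C:2]F.CCC(=O)[C:3](C)=[CH2:1]>>CCC(=O)[C@:3]1(C)[C:2](F)(F)[CH2:1]1`

`F[C:2]F.COC(OC)[C:3](C)=[CH2:1]>>COC(OC)[C@@:3]1(C)[C:2](F)(F)[CH2:1]1`

The two reactions shown share their class: either one, taken from left to right as drawn, is an addition of a singlet carbene to an alkene (cyclopropanation).

The propanoyl member and the dimethoxymethyl member share one left-hand partner, the carbene whose carbon C2 carries two fluorine atoms. The other molecule on the left of each reaction is an alkene with a double bond between C1 and C3; C1 is a methylene end, and C3 carries a methyl group and one other group. The right-hand side of each reaction is a single molecule built on a three-membered ring. The atoms of that ring are C1, C2 and C3. In both members, C2-C1 forms and C2-C3 forms as new bonds, and C1-C3 drops to a single bond. The one group that is changed is the other group on C3. The propanoyl member has a propanoyl group there, bonded to C3 through its carbonyl carbon. The dimethoxymethyl member has a dimethoxymethyl group there, bonded to C3 through the carbon that bears its two methoxy groups. On the left-hand side this group stands on C3 as an atom of the double bond, and on the right-hand side it stands on C3 as a ring atom: on both sides it sits on an atom whose bonds change.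

Lower means more negative or less positive, and a lower member is named only where the two differ by more than 1.0 kcal/mol; for both members the reaction energy is taken between the separate, relaxed molecules of the two sides, right-hand side less left-hand side; neither kind of energy has structures of its own: structures and harmonic frequencies are those of B3LYP-D3(BJ)/def2-SVP; neither the level nor the medium changes: each number is a reaction energy at B3LYP-D3(BJ)/def2-SVP in the gas phase; each free energy is that of ideal gases at 1 atm and 298.15 K; both reactions join two molecules into one; the entropy lost with the free motion of two molecules enters only the free energy, with a plus sign.

Taken in electronic energy, the reaction energy is -54.2 kcal/mol in the propanoyl member's case and -56.8 kcal/mol in the dimethoxymethyl member's: the dimethoxymethyl member is lower in reaction energy by 2.6 kcal/mol.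

For the reaction energy in free energy the calculation returns -37.7 kcal/mol for the propanoyl member and -40.1 kcal/mol for the dimethoxymethyl member: a difference of 2.4 kcal/mol, and the dimethoxymethyl member lies lower.

The difference, the dimethoxymethyl member's reaction energy less the propanoyl member's, is itself a reaction energy: that of a formal exchange, the dimethoxymethyl member's reaction run forwards and the propanoyl member's run backwards.

From electronic energy to free energy, +16.5 kcal/mol is the shift of the propanoyl member's reaction energy and +16.7 kcal/mol that of the dimethoxymethyl member's; with its sign, the difference is -2.6 kcal/mol before and -2.4 kcal/mol after the change, 0.2 kcal/mol apart.

For 106 pairs from 78 reactions of the class, the median shift of a reaction energy is 16.6 kcal/mol in size, the median change of a difference 0.3 kcal/mol; eight in ten differences change by 0.6 kcal/mol or less; a lower member can be named in electronic energy in 65 pairs: in free energy the same member is lower in 59, the other in none, and the call is too close in 6; that count includes this pair.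

For one more pair from the class, the difference in free energy can be put equal to the one in electronic energy, a rule that is off by 0.6 kcal/mol or less eight times out of ten; in 59 of the 65 ranked pairs the lower member stays the same; one reaction energy alone shifts by 16.6 kcal/mol in the median, at least double the 0.3 kcal/mol of a difference; whether the harmonic treatment is right in itself, these counts do not say.

In this pair the difference changes by 0.2 kcal/mol, within the rule's 0.6 kcal/mol; the ranking is the same both times: the dimethoxymethyl member lies lower in electronic energy and in free energy.

How often such an estimate holds was counted on some computed cases of the class; for further cases it may hold less often.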